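Note to self, groups at the reacting atoms first, straight off the drawing: `Cc1ccc([C:2](=[O:8])[CH2:5][SiH:6](C)C)cc1>>Cc1ccc([C:2]([O:8][SiH:6](C)C)=[CH2:5])cc1`. On the left side, C2 is a carbonyl carbon, double-bonded to O8 and attached to the aromatic ring, which has a methyl group para to C2. The other neighbour of C2 is C5, a methylene carbon, and C5 in turn carries Si6. Si6 has one hydrogen and two methyl groups besides C5. The reactant `Cc1ccc([C:2](=[O:8])[CH2:5][SiH:6](C)C)cc1` is an alpha-silyl ketone, and the product `[CH2:5]=[C:2]([O:8][SiH:6](C)C)c1ccc(C)cc1` is a silyl enol ether. As drawn, from left to right, this step is a 1,3-shift of a silyl group from carbon to oxygen. Si6-O8 is the new bond, and Si6-C5 is lost. C5-C2 rises to a double bond, and C2-O8 drops to a single bond. On the right side, O8 has two neighbours, C2 and Si6, where on the left it has C2 alone. C5 ends up as a terminal methylene, with C2 as its one neighbour apart from its two hydrogens. Si6 is now an oxygen-bound silicon, with O8 in the place that C5 held. The comparison is of electronic energies in the gas phase; only the level of the energy changes: the geometries are those of B3LYP-D3(BJ)/def2-SVP; a reaction energy is the difference between the reactant and the product, each at its lowest located minimum. This step's reaction energy is -10.9 kcal/mol at M06-2X/def2-TZVP and -7.9 kcal/mol at ωB97M-V/def2-TZVP, a shift of +3.0 kcal/mol. Within the class, over 203 counted steps, the shift has its median at +2.9 kcal/mol; +2.5 kcal/mol to +3.4 kcal/mol holds eight of ten; this step is among those counted and lies inside that span. On a further step of the class, the reaction energy at ωB97M-V/def2-TZVP is estimated as the one at M06-2X/def2-TZVP plus 2.9 kcal/mol, allowing 0.5 kcal/mol, as far as that span reaches from the median; it is the shift's spread that the margin measures: how near either level comes to the true value is another matter. On this step: -10.9 kcal/mol plus 2.9 kcal/mol gives -8.0 kcal/mol; at ωB97M-V/def2-TZVP the calculation gives -7.9 kcal/mol, 0.1 kcal/mol away, inside the margin.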